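`Br[c:3]1o[cH:6][cH:8][cH:2]1.O=C[C:9](Br)=[CH2:1]`

How far does the barrier move when the group on C3 of a furan ring changes, and what else changes along with it?

Let us begin with the drawings. Take the bromo member, where `Br[c:3]1[cH:2][cH:8][cH:6]o1` meets `[CH2:1]=[C:9](Br)C=O`. The furan ring holds a bromine atom on C3, a ring carbon bonded to the ring oxygen. The other carbon bonded to that oxygen is C6, which carries a hydrogen. The partner has a methylene end, C1, and a second alkene carbon, C9, which bears a bromine atom and the aldehyde group. The whole step is `Br[c:3]1o[cH:6][cH:8][cH:2]1.O=C[C:9](Br)=[CH2:1]>>O=C[C@@:9]1(Br)[C@@H:6]2O[C@@:3](Br)([CH:2]=[CH:8]2)[CH2:1]1`.

Two bonds form in each member: C3-C1 and C6-C9. The reacting atoms make a ring of six atoms at the transition state of each member. C1-C9 drops to a single bond, C2-C8 rises to a double bond, and C3-C2 and C8-C6 drop to single bonds. In the drawn product the ring oxygen bridges C3 and C6.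

What differs sits in one place. The partner and the hydrogen on C6 stay as they are from member to member, and the group on C3 changes. The chloro member, `Cl[c:3]1[cH:2][cH:8][cH:6]o1`, has a chlorine atom there, the ethyl member, `CC[c:3]1[cH:2][cH:8][cH:6]o1`, an ethyl group, and the methoxy member, `CO[c:3]1[cH:2][cH:8][cH:6]o1`, a methoxy group. Each group stands directly on an atom that takes up a new bond. Grouped by the atom bonded to C3, the bromo and chloro members have a halogen, the ethyl member a carbon, and the methoxy member an oxygen. In the methoxy member C3 then carries two oxygen atoms, the ring oxygen and the one of the group.

Three questions stand open. How high is each barrier? How do the two new bonds compare at the transition state? Which quantity goes along with the barrier?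

For the heights we need a convention: the level is ωB97M-V/def2-TZVP//B3LYP-D3(BJ)/def2-SVP in the gas phase and the energies are given in electronic energy, unless something else is named; a barrier is counted from the separated molecules. The calculation places the four members in rising order of the barrier in electronic energy above the separated molecules at ωB97M-V/def2-TZVP//B3LYP-D3(BJ)/def2-SVP in the gas phase: the ethyl member, 15.8 kcal/mol, and the methoxy member, 16.0 kcal/mol, about the same; the bromo member, 17.2 kcal/mol, and the chloro member, 17.2 kcal/mol, about the same.

Now the transition state, with one more convention: bond orders are Wiberg bond orders in the IAO basis and charges are IAO charges, at B3LYP-D3(BJ)/def2-SVP. Which of the two new bonds has come further there? The transition state is central in all four members. C3-C1 at the transition state of the bromo member, 1.88 Å, is shorter than C6-C9, 2.60 Å, and C6-C9 at the transition state of the chloro member, 2.57 Å, is longer than C3-C1, 1.89 Å. C6-C9 at the transition state of the ethyl member, 2.61 Å, is longer than C3-C1, 1.85 Å, while C6-C9 at the transition state of the methoxy member, 2.42 Å, is longer than C3-C1, 1.93 Å.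

Does the C6-C9 distance at the transition state go along with the barrier?

Among the four members, in two of the three pairs that differ in both, the lower barrier in electronic energy above the separated molecules at ωB97M-V/def2-TZVP//B3LYP-D3(BJ)/def2-SVP in the gas phase goes with the shorter C6-C9 distance at the transition state, in the other one with the longer: the two do not go one way together; in one further pair the barrier differs though that distance does not.

Now the charges. The group sits on C3, and the members line up there in rising order of the charge on C3 at the transition state: the bromo member, 0.13 e; the chloro member, 0.18 e; the ethyl member, 0.21 e; the methoxy member, 0.38 e.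

Does the charge on C3 at the transition state go along with the barrier?

Among the four members, in every pair that differs in both, the lower barrier in electronic energy above the separated molecules at ωB97M-V/def2-TZVP//B3LYP-D3(BJ)/def2-SVP in the gas phase goes with the more positive charge on C3 at the transition state.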